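Four paths lead from one diene and one alkene: do their barriers single out one of them?

Start with the structures, as you would at the board. The diene is `Cl[C:5]1=[CH:2]C[CH:4]=[CH:7]1`, a five-membered ring. Its two diene ends are C2 and C4, joined through the ring's methylene carbon. C5 carries the chlorine and is bonded to C2, and C7 is bonded to C4. The alkene is `O=C(C(F)(F)F)[CH:3]=[CH2:8]`. C3 carries the trifluoroacetyl group, and C8 is the methylene end.

What has to happen? Each end of the alkene must bond to one end of the diene, and you can pair them in two ways. On the meta paths, C2-C3 and C4-C8 form, as in `Cl[C:5]1=[CH:2]C[CH:4]=[CH:7]1.O=C(C(F)(F)F)[CH:3]=[CH2:8]>>O=C(C(F)(F)F)[C@H:3]1[C@@H:2]2C[C@@H:4]([CH:7]=[C:5]2Cl)[CH2:8]1`. On the para paths, C2-C8 and C4-C3 form, as in `Cl[C:5]1=[CH:2]C[CH:4]=[CH:7]1.O=C(C(F)(F)F)[CH:3]=[CH2:8]>>O=C(C(F)(F)F)[C@H:3]1[C@@H:4]2C[C@@H:2]([C:5](Cl)=[CH:7]2)[CH2:8]1`. Whichever pairing you take, C5-C7 rises to a double bond, while C2-C5, C7-C4 and the alkene bond C3-C8 each drop to a single bond. At every transition state the reacting atoms form a ring of six atoms. Each pairing then goes by two names, endo and exo, and that gives you four products: endo meta `O=C([C@@H]1C[C@@H]2C=C(Cl)[C@H]1C2)C(F)(F)F`, exo meta `O=C([C@@H]1C[C@H]2C=C(Cl)[C@@H]1C2)C(F)(F)F`, endo para `O=C([C@@H]1C[C@H]2C[C@@H]1C=C2Cl)C(F)(F)F` and exo para `O=C([C@H]1C[C@H]2C[C@@H]1C=C2Cl)C(F)(F)F`.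

Three questions are now open. How far have the new bonds come at each transition state? Which of the two has come further? And how high is each barrier?

You need two conventions to read the answers. For the bonds, bond orders are Wiberg bond orders in the IAO basis and charges are IAO charges, at B3LYP-D3(BJ)/def2-SVP. For the energies, barriers are counted from the separated molecules; unless something else is named they are given in electronic energy, in the gas phase, at ωB97M-V/def2-TZVP//B3LYP-D3(BJ)/def2-SVP.

Take the endo meta path. On average the two forming bonds stand at 34% of their change in bond order at the transition state of the endo meta path, and C4-C8 is further along than C2-C3 at the transition state of the endo meta path. The calculation gives this path a 9.0 kcal/mol barrier in electronic energy above the separated molecules at ωB97M-V/def2-TZVP//B3LYP-D3(BJ)/def2-SVP in the gas phase on the endo meta path.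

Now keep the pairing and change the name. On average the two forming bonds stand at 36% of their change in bond order at the transition state of the exo meta path, and at the transition state of the exo meta path, C4-C8 is further along than C2-C3. This path has a 9.8 kcal/mol barrier in electronic energy above the separated molecules at ωB97M-V/def2-TZVP//B3LYP-D3(BJ)/def2-SVP in the gas phase on the exo meta path.

Turn to the other pairing, with the endo para path. On average the two forming bonds stand at 32% of their change in bond order at the transition state of the endo para path, and at the transition state of the endo para path, C2-C8 is further along than C4-C3. Its barrier comes out as a 7.4 kcal/mol barrier in electronic energy above the separated molecules at ωB97M-V/def2-TZVP//B3LYP-D3(BJ)/def2-SVP in the gas phase on the endo para path.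

The exo para path remains. On average the two forming bonds stand at 34% of their change in bond order at the transition state of the exo para path, and at the transition state of the exo para path, C2-C8 is further along than C4-C3. Here the computed structure has an 8.3 kcal/mol barrier in electronic energy above the separated molecules at ωB97M-V/def2-TZVP//B3LYP-D3(BJ)/def2-SVP in the gas phase on the exo para path.

Now back to the opening question, and set the two para paths side by side: the barrier in electronic energy above the separated molecules at ωB97M-V/def2-TZVP//B3LYP-D3(BJ)/def2-SVP in the gas phase of the exo para path and that of the endo para path lie 0.9 kcal/mol apart, which counts as about the same. The verdict on this pair is plain: the endo para path and the exo para path lie too close to name a winner.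

What about the meta paths? Compare each with a para path. Going from the endo para path to the endo meta path raises the barrier in electronic energy above the separated molecules at ωB97M-V/def2-TZVP//B3LYP-D3(BJ)/def2-SVP in the gas phase by 1.6 kcal/mol, from 7.4 kcal/mol to 9.0 kcal/mol. Going from the exo meta path to the endo para path lowers the barrier in electronic energy above the separated molecules at ωB97M-V/def2-TZVP//B3LYP-D3(BJ)/def2-SVP in the gas phase by 2.4 kcal/mol, from 9.8 kcal/mol to 7.4 kcal/mol. The four paths span a range of 2.4 kcal/mol between the lowest and the highest value of the barrier in electronic energy above the separated molecules at ωB97M-V/def2-TZVP//B3LYP-D3(BJ)/def2-SVP in the gas phase in the series.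

What sets the four transition states apart? Ask where each stands on its path: the transition state is early in all four paths. Then ask how evenly the two new bonds form: in rising order of the synchronicity at the transition state: the endo para path, 0.51; the exo para path, 0.57, and the endo meta path, 0.59, about the same; the exo meta path, 0.71.

And the products at the end of each path? In rising order of the reaction energy in electronic energy between the separate, relaxed molecules of the two sides at ωB97M-V/def2-TZVP//B3LYP-D3(BJ)/def2-SVP in the gas phase: the exo para path, -32.0 kcal/mol, and the endo para path, -31.8 kcal/mol, and the exo meta path, -31.7 kcal/mol, and the endo meta path, -31.5 kcal/mol, about the same.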